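What does it cost to close a five-membered ring across this cyano group?

I start from the drawing: `COC(=O)[CH:5]=[N+:2]=[N-:6].CN(C)[C:4]#[N:8]>>COC(=O)[C@H:5]1[N:2]=[N:6][N:8]=[C:4]1N(C)C`.

As drawn, from left to right, this step is a 1,3-dipolar cycloaddition of a diazo compound to a nitrile.

Partner A is `COC(=O)[CH:5]=[N+:2]=[N-:6]`, which bears N2, C5 and N6, and partner B is `CN(C)[C:4]#[N:8]`, which bears C4 and N8.

I read the atoms one by one. C5 carries the ester group and one hydrogen, and it keeps both. N2 stands between C5 and N6 and stays bonded to each of them. N6 is the terminal nitrogen of partner A. C4 carries the dimethylamino group, and N8 is the terminal nitrogen of partner B.

Two bonds form: C5-C4 and N6-N8. The drawn product ring holds C5, N2, N6, N8 and C4, which makes five atoms. C5-N2 is drawn double on the left and single on the right. C4-N8 is drawn triple on the left and double on the right. N2-N6 is drawn double on both sides.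

That leaves me with clear questions. How long are the new bonds at the saddle point? How far has each one come? Does the path have intermediates? Which way does charge go? I take them in turn.

Geometry comes next. The saddle point has lengths of 2.08 Å for C5-C4 and 2.16 Å for N6-N8 at the transition state. I set these beside the finished ring, with C5-C4 at 1.51 Å at the product end of the path and N6-N8 at 1.39 Å.

Lengths give me distance, and I also want progress in bonding. By bond order is meant the Wiberg bond order in the IAO basis, by charge the IAO charge, at B3LYP-D3(BJ)/def2-SVP. The structure at the saddle point carries C5-C4 with a bond order of 0.40 at the transition state and N6-N8 with a bond order of 0.32. C5-C4 has covered 41% of the way to its product bond order, and N6-N8 has covered 29% of the way to its product bond order. On average the two forming bonds stand at 35% of their change in bond order. That places the structure on the path: the saddle point is early.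

What about the three bonds drawn as multiple bonds? The same structure has C5-N2 with a bond order of 1.15 at the transition state, C4-N8 with a bond order of 2.33 and N2-N6 with a bond order of 2.37.

Now the intermediates. The path has a single stage.

Which partner gives electrons? Partner A has given up 0.13 e of charge at the transition state, and partner B has taken up 0.13 e of charge at the transition state.

Now I can ask for the price. What follows is electronic energy at ωB97X-D/def2-TZVP on geometries from B3LYP-D3(BJ)/def2-SVP in the gas phase wherever nothing else is named, with each barrier counted from the complex of the two partners. The calculation gives a 32.9 kcal/mol barrier in electronic energy above the complex of the two partners at ωB97X-D/def2-TZVP//B3LYP-D3(BJ)/def2-SVP in the gas phase.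

What goes into bending each molecule? Partner A demands 25.4 kcal/mol of electronic energy to distort partner A into its transition-state shape at B3LYP-D3(BJ)/def2-SVP in the gas phase. Partner B demands 16.3 kcal/mol of electronic energy to distort partner B into its transition-state shape at B3LYP-D3(BJ)/def2-SVP in the gas phase. Set against these stands an electronic interaction energy of -21.0 kcal/mol between the two distorted partners at the transition state at B3LYP-D3(BJ)/def2-SVP in the gas phase.

One question remains: where does the step end? The path closes with a reaction energy in electronic energy between the minima at the two ends of the path at ωB97X-D/def2-TZVP//B3LYP-D3(BJ)/def2-SVP in the gas phase that comes to -11.4 kcal/mol.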